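`N#C[C:9](=O)[CH2:3][CH3:4]`

Question: what does replacing the cyano group on C9 by a formyl group do to the barrier for splitting ethene out of an ethyl ketone, and what do the two transition states show?

Read the structures as drawn. The cyano member is `N#C[C:9](=O)[CH2:3][CH3:4]`, and the formyl member is `O=C[C:9](=O)[CH2:3][CH3:4]`. In both, C9 is a carbonyl carbon that carries the ethyl chain through C3, with C4 at the chain's end and H4 on C4. The group that varies sits directly on C9, an atom that takes part in two of the changing bonds. In the products the former H4 is bonded to C9. C9-H4 forms, C4-H4 breaks, C3-C9 breaks, and C3-C4 rises to a double bond, giving `[CH2:4]=[CH2:3]` beside `N#C[CH:9]=O` or `O=C[CH:9]=O`. The reacting atoms C9, C3, C4 and H4 form a ring of four atoms at the transition state.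

From the structures alone, the forecaster reasoned that C9 receives the hydrogen as an electrophile would. It reasoned that whatever leaves C9 poorer in electrons should help the step. The forecaster pictured the cyano group as pulling through the sigma framework whatever the geometry at C9 might be. The formyl group was thought to act mainly by conjugation, which should suffer once C9 pyramidalises. The forecaster therefore expected the cyano member to have the lower barrier, and it expected the gap to be small since both groups should withdraw electrons.

For the energies, energies are given in electronic energy at B3LYP-D3/TZVP in the gas phase, unless something else is named, and a barrier is counted from the reactant as the data set optimised it on its own. The energies are the RGD1 data set's own, at B3LYP-D3/TZVP; the set assigned each saddle point to its reaction with a trained classifier and reports no path followed from any of them at a DFT level; bond orders and charges are ours, at B3LYP-D3(BJ)/def2-SVP on the data set's geometries. On which member has which barrier: the blind forecast that the cyano member would have the lower barrier does not hold: the barrier in electronic energy at B3LYP-D3/TZVP in the gas phase (above the reactant as the data set optimised it on its own) for the formyl member, 75.8 kcal/mol, is lower than that for the cyano member, 84.9 kcal/mol. Put as a difference, the barrier in electronic energy at B3LYP-D3/TZVP in the gas phase (above the reactant as the data set optimised it on its own) of the formyl member lies 9.1 kcal/mol below that of the cyano member. As to the size of the gap, the blind forecast of 2.0 kcal/mol for the gap by which the cyano member would lie below the other, both barriers taken in electronic energy at B3LYP-D3/TZVP in the gas phase (above the reactant as the data set optimised it on its own), came out 11.1 kcal/mol too large.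

Now the two saddle points, where by bond order is meant the Wiberg bond order in the IAO basis, by charge the IAO charge, at B3LYP-D3(BJ)/def2-SVP on the data set's geometries. The varied group stands on C9. The bond to ask about next is C9-H4, set against the bond that gives up the hydrogen. In the calculation, C4-H4 at the transition state of the cyano member, 1.59 Å, is longer than C9-H4, 1.25 Å, and C9-H4 at the transition state of the formyl member, 1.24 Å, is shorter than C4-H4, 1.59 Å. The other bond at C9 is C3-C9. For the cyano member, at the transition state of the cyano member, C9-H4 is further along than C3-C9, and C4-H4 is further along than C3-C9 at the transition state of the cyano member. For the formyl member, at the transition state of the formyl member, C3-C9 is less advanced than C9-H4, and at the transition state of the formyl member, C3-C9 is less advanced than C4-H4. Across the pair, the two members are about the same in the C9-H4 distance, the C4-H4 distance, the C3-C9 distance, the charge on H4 and the charge on C3, all at the transition state. Two charges differ. At the carbon that bears the group, the charge on C9 at the transition state of the cyano member, 0.25 e, is more positive than that at the transition state of the formyl member, 0.21 e. At the carbon that gives up the hydrogen, the charge on C4 at the transition state of the cyano member, -0.15 e, is more positive than that at the transition state of the formyl member, -0.18 e. On the position of the saddle point, the transition state is central in both members. For the product side, the reaction energy in electronic energy at B3LYP-D3/TZVP in the gas phase (between the molecules of the two sides, each as the data set optimised it on its own) for the cyano member, 33.9 kcal/mol, and that for the formyl member, 33.0 kcal/mol, are about the same.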